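Note to self, start from the drawing: `C[C:5]#[N+:6][N-:4]/[C:3](C)=[N:8]/c1cc(F)cc(F)c1>>C[c:5]1[n:6][n:4][c:3](C)[n:8]1-c1cc(F)cc(F)c1`. On the left, a methyl group sits on C5, a second methyl group sits on C3, and N8 carries a phenyl ring with two fluorines, each meta to the ring carbon bonded to N8. As drawn, from left to right, this step is a ring closure of an N-imidoyl nitrile imine to a 4H-1,2,4-triazole.

The left side is one open-chain molecule. C5 and N6 share a triple bond, N4 and C3 a single bond, and C3 and N8 a double bond. N6 carries a formal plus charge and N4 a formal minus charge. The two atoms that meet, C5 and N8, stand at opposite ends of this five-atom stretch.

The right side is also one molecule, a five-membered ring. Three of its ring atoms are nitrogen and two are carbon, and the two methyl groups stand on those two carbons.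

One new bond appears: C5-N8 forms and closes the ring. None breaks. C5 goes from two bonded neighbours to three, and so does N8. The rest of the change is in bond orders, read from one Kekulé drawing of the right side. C5-N6 drops to a double bond. N4-C3 rises to a double bond. C3-N8 drops to a single bond. The formal charges on N6 and N4 are gone on the right.

The level is B3LYP-D3(BJ)/def2-SVP in the gas phase, for geometries and harmonic frequencies too; in this class one molecule becomes another; both reaction energies are taken between the reactant and the product, each at its lowest located minimum, the reactant side's energy being taken off the product side's. For this step the calculation gives a reaction energy of -49.0 kcal/mol in electronic energy and of -46.7 kcal/mol with zero-point energy: its correction is +2.3 kcal/mol. Every vibration keeps some energy even at absolute zero, its zero-point energy; the number of molecules stays the same, so no free motion is traded for vibration: the correction comes from vibrations that have grown stiffer or softer. Over all 14,077 computed steps in which one molecule becomes another, whatever their class, none larger than 26 non-hydrogen atoms, around a median of 0.0 kcal/mol, four in five of the corrections lie from -0.9 kcal/mol to +1.8 kcal/mol; so a step of no known class is estimated by its electronic reaction energy unchanged, with 1.8 kcal/mol as the margin. +2.3 kcal/mol is the median correction of 33 counted steps of this one class; four in five of them lie from +2.1 kcal/mol to +2.9 kcal/mol; this step's own correction lies inside that range. The reaction energy with zero-point energy of a further step of this class is estimated by its electronic reaction energy plus 2.3 kcal/mol, the margin being 0.6 kcal/mol, as far as that range reaches from the median; the margins told here describe the correction's spread, not the reaction energy's accuracy. On this step the coarser rule adds nothing: -49.0 kcal/mol against -46.7 kcal/mol computed, 2.3 kcal/mol apart, outside the coarser rule's margin of 1.8 kcal/mol. The class's rule on this step: -49.0 kcal/mol plus 2.3 kcal/mol gives -46.7 kcal/mol, which is the computed value to the tenth; on this step the class's rule is the closer of the two.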